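`C/[N:3]=[N+:7](\C)[N-:6]C.FC(F)(F)[C:5]#[C:2]C(F)(F)F`

Before anything else, look at what sits on the reacting atoms. Each nitrogen of the chain N3, N7, N6 carries a methyl group. Each alkyne carbon, C5 and C2, carries a trifluoromethyl group. N7 bears the formal positive charge and N6 the formal negative charge. Here is the step as drawn: `C/[N:3]=[N+:7](\C)[N-:6]C.FC(F)(F)[C:5]#[C:2]C(F)(F)F>>C[N:3]1[N:7](C)[N:6](C)[C:2](C(F)(F)F)=[C:5]1C(F)(F)F`. The step drawn here, read from left to right, is a 1,3-dipolar cycloaddition of an azimine to an alkyne. Which bonds change? Two bonds form, N3-C5 and N6-C2, and a ring of five atoms closes. As drawn, N3-N7 drops to a single bond and C5-C2 goes from triple to double.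

So what would you forecast from the structures alone? The forecaster reasoned that N6 had only a methyl group to support its negative charge. It thought the dipole would sit high in energy. It expected the trifluoromethyl groups to pull density out of the alkyne. The forecaster judged that the alkyne should be an excellent partner for such a dipole. It thought the methyl groups would be small. The forecaster concluded that the barrier should be low. And the energy of the whole step? The forecaster reasoned that two strong new bonds would replace two pi bonds. It expected the charge separation of the dipole to be relieved. The forecaster concluded that the step should be strongly exothermic.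

Now, how high is the barrier? Unless something else is named, an energy here is an electronic energy at ωB97M-V/def2-TZVP on geometries from B3LYP-D3(BJ)/def2-SVP in the gas phase, and a barrier is counted from the separated molecules. The calculation finds a barrier in electronic energy above the separated molecules at ωB97M-V/def2-TZVP//B3LYP-D3(BJ)/def2-SVP in the gas phase that comes to 12.8 kcal/mol. The blind forecast of 8.0 kcal/mol for the barrier in electronic energy above the separated molecules at ωB97M-V/def2-TZVP//B3LYP-D3(BJ)/def2-SVP in the gas phase lies 4.8 kcal/mol under the calculated value.

Keep that same saddle point and change only the kind of energy. What happens once zero-point energy goes in? You arrive at a barrier in electronic energy with zero-point energy above the separated molecules at ωB97M-V/def2-TZVP//B3LYP-D3(BJ)/def2-SVP in the gas phase that comes to 13.7 kcal/mol. The enthalpy of activation is the enthalpy of the transition state minus that of the starting point, with zero-point energy, thermal energy and a pressure-volume term included. On that scale you read a barrier in enthalpy above the separated molecules at ωB97M-V/def2-TZVP//B3LYP-D3(BJ)/def2-SVP in the gas phase that comes to 13.3 kcal/mol. Free energy comes next, and its harmonic form gives a barrier in free energy (harmonic, 1 atm) above the separated molecules at ωB97M-V/def2-TZVP//B3LYP-D3(BJ)/def2-SVP in the gas phase that comes to 27.2 kcal/mol. Treat the low modes after Grimme and you have a barrier in free energy (low modes after Grimme, 1 atm) above the separated molecules at ωB97M-V/def2-TZVP//B3LYP-D3(BJ)/def2-SVP in the gas phase that comes to 27.3 kcal/mol. What about the standard state? The harmonic treatment there gives a barrier in free energy (harmonic, 1 M) above the separated molecules at ωB97M-V/def2-TZVP//B3LYP-D3(BJ)/def2-SVP in the gas phase that comes to 25.4 kcal/mol. With the low modes after Grimme, the same standard state gives a barrier in free energy (low modes after Grimme, 1 M) above the separated molecules at ωB97M-V/def2-TZVP//B3LYP-D3(BJ)/def2-SVP in the gas phase that comes to 25.4 kcal/mol.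

Where does the count begin, though? So far every barrier started from the separated molecules. Take the other starting point and you get a barrier in electronic energy above the complex of the two partners at ωB97M-V/def2-TZVP//B3LYP-D3(BJ)/def2-SVP in the gas phase that comes to 5.7 kcal/mol. In free energy the same zero gives a barrier in free energy (harmonic, 1 M) above the complex of the two partners at ωB97M-V/def2-TZVP//B3LYP-D3(BJ)/def2-SVP in the gas phase that comes to 9.1 kcal/mol.

Where does the step lead? The step shows a reaction energy in electronic energy between the separate, relaxed molecules of the two sides at ωB97M-V/def2-TZVP//B3LYP-D3(BJ)/def2-SVP in the gas phase that comes to -62.4 kcal/mol. The blind forecast of -50.0 kcal/mol for the reaction energy in electronic energy between the separate, relaxed molecules of the two sides at ωB97M-V/def2-TZVP//B3LYP-D3(BJ)/def2-SVP in the gas phase lies 12.4 kcal/mol over the calculated value. The path has a reaction energy in electronic energy between the minima at the two ends of the path at ωB97M-V/def2-TZVP//B3LYP-D3(BJ)/def2-SVP in the gas phase that comes to -56.7 kcal/mol. The geometry method gives a reaction energy in electronic energy between the minima at the two ends of the path at B3LYP-D3(BJ)/def2-SVP in the gas phase that comes to -56.0 kcal/mol.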